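`C[C@H](c1ccccc1Cl)[CH:4]=[O+:3][BH3-:1]`

You have two bonds to watch in this case: H1-C4, which has to form, and B1-H1, which has to break. Here is the reaction as drawn, with the reacting atoms labelled: `C[C@H](c1ccccc1Cl)[CH:4]=[O+:3][BH3-:1]>>C[C@H](c1ccccc1Cl)[CH2:4][O:3][BH2:1]`. As drawn, from left to right, this step is a hydride shift from boron to carbon in the Lewis adduct of a borane and a carbonyl compound.

Read the left side with me. What is bonded to what? B1 carries H1 and two further hydrogens, and it is bonded to O3. O3 is joined to C4 by a double bond, and the drawing places a formal plus charge on O3 and a formal minus charge on B1. C4 carries one hydrogen and the side chain: a stereocentre with a methyl group and a benzene ring, and that ring has a chlorine on the carbon next to the point of attachment.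

Now cover the left side and read the right. Which atom has received H1? The drawing tells you: C4, which now carries two hydrogens. C4-O3 drops to a single bond. B1 keeps two hydrogens and its bond to O3, and neither B1 nor O3 carries a formal charge any more. B1-O3 is drawn as a single bond on both sides. Both sides are neutral overall. The stereocentre and the ring are drawn unchanged, so everything you have to follow in the drawing lies on C4, O3, B1 and H1.

Two conventions for the walk along the path. The setting, unless another is named: electronic energy, B3LYP-D3(BJ)/def2-SVP, the gas phase, with a barrier measured from the minimum at the reactant end of the path. Charges are IAO charges and bond orders are Wiberg bond orders in the IAO basis.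

Where does the transition state lie? The transition state comes at 1% of the stretch of the path in which the bonds change. How far have the two bonds changed at that point? The two forming and breaking bonds have made 6% of their change in bond order at the transition state, on average: by that measure (under 40% early, over 60% late) it is early; where it lies on the way, in per cent of the stretch, is another measure.

Now take H1 and its two partners, C4 and B1. At 1% of the stretch of the path in which the bonds change, the electronic energy at B3LYP-D3(BJ)/def2-SVP in the gas phase is 15.1 kcal/mol above the minimum at the reactant end of the path, with H1-C4 at 2.10 Å (bond order 0.06), B1-H1 at 1.24 Å (0.89).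

How high is the barrier, then? The climb comes out as a barrier of 15.1 kcal/mol in electronic energy above the minimum at the reactant end of the path at B3LYP-D3(BJ)/def2-SVP in the gas phase. Beside it stands a barrier of 13.1 kcal/mol in electronic energy above the minimum at the reactant end of the path at ωB97M-V/def2-TZVP//B3LYP-D3(BJ)/def2-SVP in the gas phase.

Walk on along the path and look at H1-C4 and B1-H1 again. At 51% of the stretch of the path in which the bonds change, the electronic energy at B3LYP-D3(BJ)/def2-SVP in the gas phase is 3.6 kcal/mol below the minimum at the reactant end of the path, with H1-C4 at 1.21 Å (bond order 0.62), B1-H1 at 1.48 Å (0.27).

From the point at 51% of that stretch the energy has 33.9 kcal/mol yet to fall to the minimum at the product end of the path. The calculation gives a reaction energy that comes to -37.5 kcal/mol in electronic energy between the minima at the two ends of the path at B3LYP-D3(BJ)/def2-SVP in the gas phase.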